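`[Rh+2:6]<-1<-2<-3<-4(<-[cH]5[cH]1[cH]2[cH-]3[cH]45)([O:3]C(C(C)(C)C)=[O:1])<-[n:2]1c(cccc1C)-c1[cH:4]c2n(CCCC2)n1`

Rh6 keeps its ring ligand, N2 and O3 on both sides of the step, and the pyridine stays joined to the pyrazole, whose fused saturated ring rides along untouched. Here is the step: `[Rh+2:6]<-1<-2<-3<-4(<-[cH]5[cH]1[cH]2[cH-]3[cH]45)([O:3]C(C(C)(C)C)=[O:1])<-[n:2]1c(cccc1C)-c1[cH:4]c2n(CCCC2)n1>>[Rh+2:6]<-1<-2<-3<-45(<-[n:2]6c(cccc6-c6nn7CCCCc7[c:4]65)C)(<-[O:3]=C([OH:1])C(C)(C)C)<-[cH]5[cH]4[cH]3[cH-]1[cH]52`

The step is a carbon-hydrogen cleavage at rhodium in which a bound carboxylate takes the hydrogen. As drawn, Rh6-C4 and H4-O1 form, and C4-H4 breaks. Both energies and geometries rest on the neural network potential OrbMol v2. Arrows in the drawing mark atoms through which ligands lend electrons to the metal, and neighbouring carbons with arrows are held side-on as one unit. What sits on Rh6? The ligands of Rh6 at the start include cyclopentadienyl and pivalate. N2, the pyridine nitrogen, holds the substrate on the metal, and the pyridine carries a methyl group on its other flank. O3 is the pivalate oxygen on the metal, and at the end it sits there as the carbonyl oxygen of the acid. C4 is the pyrazole carbon beside the pyridine link, and H4 sits on it. At the start C4 is within reach of Rh6, a contact that is not drawn. The start is the form with one carboxylate arm free, and the cost of reaching it from the chelate is not counted.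

The forecaster, who saw the drawing, the type of step and a note on the start and no number, took the metal for a cationic rhodium centre held by the pyridine nitrogen N2, with the pivalate on one oxygen, O3, and O1 left free as an internal base. Because C4 already touched Rh6, it judged that the cost of bringing the substrate in and opening the carboxylate had largely been paid, and it looked for a modest barrier. It took C4 for the nucleophilic position of the pyrazole, helped by electron donation from the fused saturated ring, and pictured the cationic metal taking up that carbon while the fairly basic pivalate pulled H4 away through a ring-shaped arrangement, with some cost left for stretching C4-H4 and losing the aromatic contact. For the end it weighed a strong Rh6-C4 bond in a chelate against the swap of a carboxylate-metal bond for a weaker carbonyl contact at O3, and it settled on a moderately downhill step. At the transition state it pictured the metal-carbon bond as nearly formed and the proton roughly midway, slightly early given the strong base and the activated carbon.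

Now the calculation, read against that forecast. OrbMol v2 imitates ωB97M-V/def2-TZVPD, and a small network trained at this level on like steps corrected its electronic energies. How far up does the step go? Barriers start from the starting minimum, in gas-phase electronic energy. The step takes a climb of 9.9 kcal/mol to the saddle point. A single initial conformer lies behind the barrier. The guess for the barrier, 10.0 kcal/mol, was 0.1 kcal/mol too high. The end of the step is the next number to check. Counted from the start, the final form is 3.2 kcal/mol lower. The guess of -6.0 kcal/mol for the end minus the start proved 2.8 kcal/mol too low. The end form then faces a return barrier of 13.1 kcal/mol. Two cautions go with these energies. Zero-point energy is missing from the electronic energies, while a hydrogen moves in this step. The whole bears one positive charge in all, and the counterion was left out.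

On to the geometry. Rh6-C4 reads 2.12 Å at the saddle point, against 2.30 Å in the reactant form and 2.02 Å in the product form. The guess for Rh6-C4 at the transition state, 2.15 Å, proved 0.03 Å too long. C4-H4 is 1.08 Å in the reactant form and 1.29 Å at the transition state. The forecast of 1.31 Å for C4-H4 at the saddle point came out 0.02 Å too long. Then the moving hydrogen. H4-O1 passes from 1.33 Å in the transition state to 0.99 Å in the product form. At the transition state the angle C4-H4-O1 comes to 175°. The frame around the metal comes last, and N2 and O3 are the atoms to watch there. In the reactant form Rh6-N2 is 2.13 Å, at the saddle point 2.12 Å, in the product form 2.14 Å. Rh6-O3 is 2.03 Å in the reactant form, 2.07 Å in the transition structure and 2.13 Å in the product form. At the transition state the angle O3-Rh6-C4 comes to 95°. The angle N2-Rh6-C4 is 79° at the transition state and 79° in the product form.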